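Start with the ring of reacting atoms at the saddle point, five of them, and read them off the reaction as drawn: `CC(=O)/[CH:2]=[N+:9](/C)[O-:6].CCO[C:3]#[CH:1]>>CCO[C:3]1=[CH:1][O:6][N:9](C)[C@@H:2]1C(C)=O`. Which atoms are they? From the left-hand molecule you take C2, N9 and O6. C2 carries the acetyl group and is doubly bonded to N9. N9 carries a methyl group and a formal positive charge, and O6 carries the formal negative charge. From the other molecule you take C3, which bears the ethoxy group, and C1, the terminal carbon of the triple bond.

What has to change? Two bonds form, C2-C3 and O6-C1. C2-N9 drops to a single bond, and C3-C1, drawn triple on the left, stands double on the right. The step drawn here, read from left to right, is a 1,3-dipolar cycloaddition of a nitrone to an alkyne. At the saddle point the carbonyl group on C2 is s-trans: its oxygen lies on the side of its bond to C2 away from the double bond C2-N9.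

Where do the geometries come from? The saddle point and the minima on both sides were optimised at B3LYP-D3(BJ)/def2-SVP, and every other level you meet here is a single point on those geometries. How high is the barrier at the geometry's own level, what does the reaction energy come to, and how far do those numbers differ from level to level?

Unless the sentence names something else, read every energy as electronic energy at B3LYP-D3(BJ)/def2-SVP in the gas phase and every barrier as measured from the separated molecules. For the geometry's own level, the calculation arrives at a barrier of 9.5 kcal/mol at B3LYP-D3(BJ)/def2-SVP in the gas phase, in electronic energy, above the separated molecules. The whole step comes with a -49.4 kcal/mol reaction energy at B3LYP-D3(BJ)/def2-SVP in the gas phase, in electronic energy, between the separate, relaxed molecules of the two sides.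

Now keep the basis set and take the other functionals, one after the other. The next single point yields a barrier of 8.2 kcal/mol at PBE0-D3(BJ)/def2-SVP//B3LYP-D3(BJ)/def2-SVP in the gas phase, in electronic energy, above the separated molecules. Its figure for the whole step is a -56.4 kcal/mol reaction energy at PBE0-D3(BJ)/def2-SVP//B3LYP-D3(BJ)/def2-SVP in the gas phase, in electronic energy, between the separate, relaxed molecules of the two sides. What is the shift? With B3LYP-D3(BJ)/def2-SVP as the reference, PBE0-D3(BJ)/def2-SVP//B3LYP-D3(BJ)/def2-SVP gives a barrier, counted from the separated molecules, that is 1.3 kcal/mol lower, in electronic energy in the gas phase.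

And the third functional? This single point comes out with a barrier of 12.0 kcal/mol at ωB97X-D/def2-SVP//B3LYP-D3(BJ)/def2-SVP in the gas phase, in electronic energy, above the separated molecules. For the whole step you read a -55.3 kcal/mol reaction energy at ωB97X-D/def2-SVP//B3LYP-D3(BJ)/def2-SVP in the gas phase, in electronic energy, between the separate, relaxed molecules of the two sides. Here is its shift: with B3LYP-D3(BJ)/def2-SVP as the reference, ωB97X-D/def2-SVP//B3LYP-D3(BJ)/def2-SVP gives a barrier, counted from the separated molecules, that is 2.5 kcal/mol higher, in electronic energy in the gas phase.

One level remains, with that same functional and another basis set. On the same geometries you now have a barrier of 15.0 kcal/mol at ωB97X-D/6-311+G(d,p)//B3LYP-D3(BJ)/def2-SVP in the gas phase, in electronic energy, above the separated molecules. The whole step stands at a -49.3 kcal/mol reaction energy at ωB97X-D/6-311+G(d,p)//B3LYP-D3(BJ)/def2-SVP in the gas phase, in electronic energy, between the separate, relaxed molecules of the two sides. What about the shift for this last level? With B3LYP-D3(BJ)/def2-SVP as the reference, ωB97X-D/6-311+G(d,p)//B3LYP-D3(BJ)/def2-SVP gives a barrier, counted from the separated molecules, that is 5.5 kcal/mol higher, in electronic energy in the gas phase.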